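Read the groups on the reacting atoms straight off the drawing of `[CH:3]#[N+:7][CH2-:2].C[C:5](C)=[CH:8]C=O>>C[C:5]1(C)[CH:3]=[N:7][CH2:2][C@@H:8]1C=O`. The step drawn here, read from left to right, is a 1,3-dipolar cycloaddition of a nitrile ylide to an alkene. In the nitrile ylide, `[CH:3]#[N+:7][CH2-:2]`, three heavy atoms make a short chain. C3 at one end carries a single hydrogen and is triple-bonded to N7, the atom with the formal positive charge. C2 at the other end is a methylene carbon with the formal negative charge, joined to N7 by a single bond. Neither end of the chain carries a substituent beyond its hydrogens. The alkene, `C[C:5](C)=[CH:8]C=O`, is a small unsaturated aldehyde, and its carbon-carbon double bond runs between C5 and C8. C5 carries two methyl groups and no hydrogen. C8 carries one hydrogen and the aldehyde group, so the carbonyl sits directly next to a reacting atom. The aldehyde group is drawn unchanged on both sides of the arrow. Two bonds form. C3-C5 joins the hydrogen-bearing end of the chain to the carbon with the two methyl groups, and C2-C8 joins the methylene end to the carbon with the aldehyde group. C5-C8 drops to a single bond. What is new in the product, `C[C:5]1(C)[CH:3]=[N:7][CH2:2][C@@H:8]1C=O`, is a five-membered ring of C5, C3, N7, C2 and C8, and the formal charges are gone. C3 now bears its hydrogen and a double bond to N7, C5 is a quaternary carbon, C2 is a ring methylene, and C8 is drawn as a defined stereocentre. Counted from the complex of the two partners: electronic energies, gas phase, geometries from B3LYP-D3(BJ)/def2-SVP throughout. From the separated molecules this step's barrier at B3LYP-D3(BJ)/def2-SVP reads 0.6 kcal/mol; they first bind to a complex 6.2 kcal/mol below them, and from that complex the barriers here are counted. One caution: in a basis of this size each partner borrows the other's basis functions once the two are close, which lowers the complex and the transition state by a few kcal/mol against the separated molecules (basis-set superposition). This step's barrier is 6.8 kcal/mol at B3LYP-D3(BJ)/def2-SVP and 6.8 kcal/mol at B3LYP-D3(BJ)/def2-TZVP: it moves by 0.0 kcal/mol. Over 193 steps of the class, computed alike, that change has a median of +0.3 kcal/mol; its middle eight tenths run from -0.3 kcal/mol to +0.7 kcal/mol: this step lies inside that span. The class's median move, +0.3 kcal/mol, is small: what counts on a next step of this class computed alike is the allowance: the barrier at B3LYP-D3(BJ)/def2-SVP with the median added came within 0.6 kcal/mol of the barrier at B3LYP-D3(BJ)/def2-TZVP in eight of ten or more of these steps. For this step the sum is 7.1 kcal/mol and the barrier at B3LYP-D3(BJ)/def2-TZVP 6.8 kcal/mol: 0.3 kcal/mol apart, within the allowance; with nothing added the two barriers lie 0.0 kcal/mol apart; this step is itself among the 193 steps counted.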